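`CC(C)(C)[CH:2]=[C:4]=O.CC(C)[CH:6]=[O:5]`

Two bonds have to form here: C2-C6 and C4-O5. C2-C4 drops to a single bond, and C6-O5 drops to a single bond.

Where do these atoms start out? `CC(C)(C)[CH:2]=[C:4]=O` carries C2 and C4, joined by a double bond, with the tert-butyl group on C2. `CC(C)[CH:6]=[O:5]` carries C6 and O5 as its carbonyl group, with the isopropyl group on C6.

What do the new bonds build? The product is a lactone with a four-membered ring. In it, C2 is bonded to C4 and C6, and O5 is bonded to C4 and C6. The oxygen atom that C4 brought along stays on C4 as the carbonyl oxygen of the lactone. The tert-butyl group and the isopropyl group end up on neighbouring ring carbons, and both C2 and C6 are now stereocentres.

Where, then, is the fork? Both routes change the same bonds, and the drawn products differ in the configuration at C6. The paths take their names from those products. One is the trans lactone path, `CC(C)(C)[CH:2]=[C:4]=O.CC(C)[CH:6]=[O:5]>>CC(C)[C@H:6]1[C@H:2](C(C)(C)C)[C:4](=O)[O:5]1`. The other is the cis lactone path, `CC(C)(C)[CH:2]=[C:4]=O.CC(C)[CH:6]=[O:5]>>CC(C)[C@@H:6]1[C@H:2](C(C)(C)C)[C:4](=O)[O:5]1`.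

Three questions stay open. How far have the forming bonds come at each transition state? How high is each barrier? And what tells the two transition states apart?

Start with the trans lactone path. Bond orders are Wiberg bond orders in the IAO basis, at B3LYP-D3(BJ)/def2-SVP. The optimised saddle point of this path has C2-C6 at 2.37 Å and C4-O5 at 1.75 Å at the transition state of the trans lactone path. As for progress, on average the two forming bonds stand at 37% of their change in bond order.

The cis lactone path passes through a saddle point of its own, and its optimised structure has C2-C6 at 2.31 Å and C4-O5 at 1.79 Å at the transition state of the cis lactone path. As for progress here, on average the two forming bonds stand at 36% of their change in bond order.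

How high are these two saddle points? Both paths begin from one pair of molecules, and a single convention serves for both: barriers are counted from the separated molecules; unless something else is named they are given in electronic energy, in the gas phase, at ωB97M-V/def2-TZVP//B3LYP-D3(BJ)/def2-SVP. Placed side by side in the calculation, the barrier in electronic energy above the separated molecules at ωB97M-V/def2-TZVP//B3LYP-D3(BJ)/def2-SVP in the gas phase on the cis lactone path, 23.1 kcal/mol, and that on the trans lactone path, 22.3 kcal/mol, are about the same.

What gap lies between the two? The barrier in electronic energy above the separated molecules at ωB97M-V/def2-TZVP//B3LYP-D3(BJ)/def2-SVP in the gas phase of the trans lactone path and that of the cis lactone path lie 0.8 kcal/mol apart, which counts as about the same.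

Does the calculation name a path for this reaction? On that question, the trans lactone path and the cis lactone path lie too close to name a winner.

What, then, tells the two saddle points apart? Each path has two forming bonds, and each of these can be read across the two structures, one at a time. At the carbon-carbon contact, C2-C6 at the transition state of the cis lactone path, 2.31 Å, is shorter than that bond at the transition state of the trans lactone path, 2.37 Å. At the carbon-oxygen contact, C4-O5 at the transition state of the trans lactone path, 1.75 Å, is shorter than that bond at the transition state of the cis lactone path, 1.79 Å.

How evenly do the two forming bonds progress on each path? The calculation has a single figure for that, the synchronicity: the synchronicity at the transition state of the cis lactone path, 0.88, is larger than that at the transition state of the trans lactone path, 0.81.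

And how much of the change has happened overall at each saddle point? The mean share of their change in bond order that the two forming bonds have made at the transition state of the cis lactone path, 36%, and that at the transition state of the trans lactone path, 37%, are about the same.

Where do the saddle points stand along their paths? In the calculation, the transition state is early in both paths.

What about the far side of each saddle point, the two lactones themselves? Both hold the same ring and the same two groups, and they differ in the configuration at C6. The reaction energy in electronic energy between the separate, relaxed molecules of the two sides at ωB97M-V/def2-TZVP//B3LYP-D3(BJ)/def2-SVP in the gas phase on the trans lactone path, -36.3 kcal/mol, is lower than that on the cis lactone path, -30.0 kcal/mol.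

One comparison remains, at the level used to optimise the geometries, and the reader can set it beside the barriers given above: the barrier in electronic energy above the separated molecules at B3LYP-D3(BJ)/def2-SVP in the gas phase on the cis lactone path, 19.7 kcal/mol, and that on the trans lactone path, 18.8 kcal/mol, are about the same.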